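First look at the drawing: `O[CH:6]=[O:5].C[C:9](C)=[CH:3]N>>C[C:9]1(C)[O:5][C@H:6](O)[C@@H:3]1N`. The forecaster thought at once of a one-step ring closure between the carbonyl group and the carbon-carbon double bond. Partner A is `C[C:9](C)=[CH:3]N`, which bears C3 and C9, and partner B is `[O:5]=[CH:6]O`, which bears O5 and C6. C3 carries the amino group and C9 carries two methyl groups. C6 carries the hydroxyl group and O5 is the carbonyl oxygen. Two bonds form, C3-C6 and C9-O5, and the atoms C3, C6, O5 and C9 end up in one four-membered ring. C9-C3 drops to a single bond, and C6-O5 drops to a single bond.

Attack of C3 on C6 would leave positive character on C9, which the two methyl groups should support, and negative character on O5, which should carry it comfortably. The forecaster expected C3-C6 to be the shorter of the two new bonds at the transition state, and it pictured C9-O5 still stretched as the oxygen swung in toward C9. The forecaster judged a one-step closure electronically unfavourable, and it thought the four-membered product would add to the barrier. The amino group and the carbonyl group should lower that barrier somewhat. The forecaster concluded that one bond largely made and the other partly made would put the transition state midway between reactants and product.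

Now the optimised structure. The path runs in one stage. Start with the carbon-carbon bond, where the calculation has C3-C6 at 1.73 Å at the transition state. The forecast of 2.05 Å for C3-C6 came out 0.32 Å too long. The finished bond comes to C3-C6 at 1.55 Å at the product end of the path. On the oxygen side the same structure holds C9-O5 at 2.20 Å at the transition state. The forecast of 2.30 Å for C9-O5 came out 0.10 Å too long, which counts as a hit. Then comes C9-O5 at 1.47 Å at the product end of the path.

Lengths are one measure of how far the bonds have come, and the other needs a definition: by bond order is meant the Wiberg bond order in the IAO basis, by charge the IAO charge, at B3LYP-D3(BJ)/def2-SVP. The two new bonds show a bond order of 0.64 for C3-C6 at the transition state and a bond order of 0.26 for C9-O5. The other two changing bonds stand at a bond order of 1.14 for C9-C3 and a bond order of 1.22 for C6-O5. C3-C6 stands at 68% of its change in bond order, and C9-O5 stands at 29% of its change in bond order. On average the two forming bonds stand at 48% of their change in bond order, with a synchronicity of 0.59 at the transition state. The blind forecast that the transition state would be central holds: this is a central transition state.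

Next, the traffic between the two molecules. Partner A has given up 0.41 e of charge at the transition state, and partner B has taken up 0.41 e of charge at the transition state. The frontier orbitals involved are the HOMO of partner A at -5.1 eV at B3LYP-D3(BJ)/def2-SVP and the LUMO of partner B at -0.1 eV at B3LYP-D3(BJ)/def2-SVP. The gap from the HOMO of partner A to the LUMO of partner B at B3LYP-D3(BJ)/def2-SVP, 5.0 eV, is smaller than the gap from the HOMO of partner B to the LUMO of partner A at B3LYP-D3(BJ)/def2-SVP, 9.3 eV.

That leaves the cost of the step. For the figures here, energies are given in electronic energy at ωB97M-V/def2-TZVP//B3LYP-D3(BJ)/def2-SVP in the gas phase, unless something else is named, and a barrier is counted from the complex of the two partners. Closing the ring carries a reaction energy of 6.7 kcal/mol in electronic energy between the minima at the two ends of the path at ωB97M-V/def2-TZVP//B3LYP-D3(BJ)/def2-SVP in the gas phase. Bending each molecule into shape has its own price, and the electronic distortion energy of partner A at B3LYP-D3(BJ)/def2-SVP in the gas phase, 19.0 kcal/mol, is smaller than that of partner B, 31.3 kcal/mol. The 19.0 kcal/mol of electronic energy to distort partner A, the 31.3 kcal/mol of electronic energy to distort partner B and the electronic interaction energy of 2.2 kcal/mol between them add up to the barrier of 52.5 kcal/mol in electronic energy above the separated molecules at B3LYP-D3(BJ)/def2-SVP in the gas phase. The figure to judge the step by is a barrier in electronic energy above the complex of the two partners at ωB97M-V/def2-TZVP//B3LYP-D3(BJ)/def2-SVP in the gas phase that comes to 56.5 kcal/mol. The blind forecast of 36.0 kcal/mol for the barrier in electronic energy above the complex of the two partners at ωB97M-V/def2-TZVP//B3LYP-D3(BJ)/def2-SVP in the gas phase came out 20.5 kcal/mol too low.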